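How far apart do two kinds of calculation put the barrier of this ring opening, and what do I allow for on a next step of its class?

Let us take it slowly and start with the reactant as drawn, `CC(C)[C:2]1=[CH:7][C:1](=O)[C@@H:9]1C#N`: an isopropyl group sits on C2, a cyano group and one hydrogen sit on C9, an oxygen is double-bonded to C1, and C7 carries one hydrogen. The whole step is `CC(C)[C:2]1=[CH:7][C:1](=O)[C@@H:9]1C#N>>CC(C)/[C:2]([CH:7]=[C:1]=O)=[CH:9]/C#N`. As drawn, from left to right, this step is an electrocyclic ring opening of a cyclobutenone to a vinylketene.

Now walk around the ring of the reactant, which has four carbons as drawn. C2 and C7 share the ring's double bond. C7 is joined to the carbonyl carbon C1 by a single bond, C1 is joined to C9 by a single bond, and C9 is joined back to C2 by a single bond. C9 is the one stereocentre in the drawing, and its two ring neighbours are the carbonyl carbon and the carbon that bears the isopropyl group. Both sides have the same atoms, so nothing enters or leaves. Four bonds change, all among these ring atoms. C1-C9 breaks, and that opens the ring. C7-C2 drops to a single bond. C1-C7 rises to a double bond, and C2-C9 rises to a double bond.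

The product, `CC(C)/[C:2]([CH:7]=[C:1]=O)=[CH:9]/C#N`, is an open chain. C1 now bears its oxygen and C7 through two double bonds, which makes the ketene end of the chain. C9 is now an alkene carbon with its cyano group and its hydrogen, drawn with the cyano group trans to the isopropyl group across the new double bond to C2.

Gas phase, electronic energies, barriers from the minimum at the reactant end of the path; the geometries come from B3LYP-D3(BJ)/def2-SVP. At B3LYP/def2-SVP this step's barrier is 23.2 kcal/mol, at B3LYP-D3(BJ)/def2-SVP 22.3 kcal/mol: a move by -0.9 kcal/mol. For that change the class's median is -0.6 kcal/mol over 91 steps computed alike; eight of ten lie between -1.0 kcal/mol and -0.3 kcal/mol; this step lies inside that span. The barrier at B3LYP/def2-SVP with the class's median added came within 0.4 kcal/mol of the barrier at B3LYP-D3(BJ)/def2-SVP in eight of ten or more of these steps: allow for as much on a next step of the class. Tried on this step: 22.6 kcal/mol expected, 22.3 kcal/mol found at B3LYP-D3(BJ)/def2-SVP: off by 0.3 kcal/mol, inside the allowance.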